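Before any claim about this rearrangement, what is actually there at the reactant end of the path? The reactant `O[c:6]1[cH:8][nH][o:5][c:2]1=[O:1]` is a ring of five atoms. Going round it, O5 is bonded to C2 and to the ring nitrogen, C2 is bonded to C6, C6 to C8, and C8 back to the nitrogen. C2 bears the exocyclic oxygen O1, C6 bears a hydroxyl group, and C8 bears a hydrogen.

The product is `O[C:6]([C@H:8]1N[O:5]1)=[C:2]=[O:1]`. What must have happened can be read off the two drawings. C2-O5 breaks, which opens the ring of five. C8-O5 forms, and O5, C8 and the nitrogen now make a ring of three. In the drawing of the product C6-C8 drops to a single bond and C2-C6 rises to a double bond, so that C6, C2 and O1 stand in a row of cumulated double bonds. The atoms O5, C2, C6 and C8 are the ones that react, and they form a ring of four atoms at the transition state. O5 in effect moves from one carbon to another across that ring.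

The drawings leave several things open. Do the two bonds to O5 change in one go, or one after the other? Where on the way does the transition state lie? How high is it?

Two conventions have to be settled at this point. On the bonds, bond orders are Wiberg bond orders in the IAO basis and charges are IAO charges. On the energies, energies are given in electronic energy at B3LYP-D3(BJ)/def2-SVP in the gas phase, unless something else is named, and a barrier is counted from the minimum at the reactant end of the path.

What has to be known near the start of the stretch is where O5 stands between its two carbons and what that position costs. The calculation gives a point there: at 26% of the stretch of the path in which the bonds change the electronic energy at B3LYP-D3(BJ)/def2-SVP in the gas phase is 35.0 kcal/mol above the minimum at the reactant end of the path, with C8-O5 at 2.17 Å (bond order 0.07), C2-O5 at 1.75 Å (0.66).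

That is a single position. The question of sequence concerns the whole way, and on this the calculation finds that along the path C8-O5 lags behind C2-O5. A sceptic asks next for places on the path. For the old bond, C2-O5 is half changed at 47% of the stretch of the path in which the bonds change; for the new one, C8-O5 is half changed at 68% of that stretch.

Where among these marks does the top lie? According to the calculation, the transition state comes at 66% of that stretch.

And the height? The calculation gives an 88.5 kcal/mol barrier in electronic energy above the minimum at the reactant end of the path at B3LYP-D3(BJ)/def2-SVP in the gas phase. One method alone is thin ground for such a number, and a second calculation on the same geometry gives an 87.3 kcal/mol barrier in electronic energy above the minimum at the reactant end of the path at ωB97M-V/def2-TZVP//B3LYP-D3(BJ)/def2-SVP in the gas phase.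

What remains is the product end. The things to look at there are the ring of three at C8 and O5, the distance of O5 from C2, and the energy beyond the top. Close to the end of the stretch the calculation finds that at 98% of the stretch of the path in which the bonds change the electronic energy at B3LYP-D3(BJ)/def2-SVP in the gas phase is 66.0 kcal/mol above the minimum at the reactant end of the path, with C8-O5 at 1.42 Å (bond order 0.91), C2-O5 at 2.27 Å (0.08).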